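`COC(=O)[C:1]#[N+:4][S-:6].O=S(=O)(c1ccc(Cl)cc1)[C:8]#[N:2]`

Two bonds have to be made: C1-N2 and S6-C8. No drawn bond has to break outright. C1-N4 and N2-C8 stay in place as links between their atoms, each inside the new ring. I write the step down before I reason on it: `COC(=O)[C:1]#[N+:4][S-:6].O=S(=O)(c1ccc(Cl)cc1)[C:8]#[N:2]>>COC(=O)[c:1]1[n:4][s:6][c:8](S(=O)(=O)c2ccc(Cl)cc2)[n:2]1`. The step drawn here, read from left to right, is a 1,3-dipolar cycloaddition of a nitrile sulfide to a cyano group.

Now I read the left side. In the first partner, three atoms stand in a row: C1, N4, S6. C1 is triple-bonded to N4. N4 carries the positive formal charge and S6 the negative one. C1 also carries the methyl ester group. That makes C1 and S6 the two ends of the row. In the second partner, C8 is triple-bonded to N2. C8 also carries the sulfonyl group, and the sulfonyl sulfur carries a benzene ring with chlorine opposite it. So C8 and N2 are the two ends of a pair.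

Now the right side. The product holds a five-membered ring. I walk round it: C1, N4, S6, C8, N2, and back to C1. So the end C1 of the row meets N2 of the pair, and the end S6 meets C8. The ester group stays on C1. The sulfonyl group stays on C8. That is all the drawing tells me. The rest is for the calculation.

Before any number goes down I fix the terms. What follows is electronic energy at B3LYP-D3(BJ)/def2-SVP in the gas phase, with each barrier counted from the complex of the two partners, wherever nothing else is named. By bond order is meant the Wiberg bond order in the IAO basis.

I take the pairs C1 and N2, S6 and C8, and look at their separation. The point at 2% of the stretch of the path in which the bonds change has an electronic energy at B3LYP-D3(BJ)/def2-SVP in the gas phase of 2.9 kcal/mol above the complex of the two partners, with 2.67 Å for C1-N2 (bond order 0.05), 2.77 Å for S6-C8 (0.11).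

Where does the transition state lie? The transition state lies at 33% of the stretch of the path in which the bonds change.

How far have the bond changes come there? Judged by how far the bond changes have come at the transition state, 17% on average (under 40% early, over 60% late), the transition state is early; the per cent of the stretch says where it lies on the way, which is another measure.

How high is the barrier? I write down a barrier that comes to 4.6 kcal/mol above the complex of the two partners, in electronic energy at B3LYP-D3(BJ)/def2-SVP in the gas phase. Beside it stands a barrier that comes to 6.6 kcal/mol above the complex of the two partners, in electronic energy at ωB97M-V/def2-TZVP//B3LYP-D3(BJ)/def2-SVP in the gas phase. The path has a single stage.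

Now I return to C1-N2 and S6-C8. The point at 51% of the stretch of the path in which the bonds change has an electronic energy at B3LYP-D3(BJ)/def2-SVP in the gas phase of 1.7 kcal/mol above the complex of the two partners, with 2.07 Å for C1-N2 (bond order 0.41), 2.31 Å for S6-C8 (0.46). The path goes on beyond the point at 51% of that stretch: the energy there is still 56.9 kcal/mol above the minimum at the product end of the path. The calculation gives a reaction energy of -55.2 kcal/mol between the minima at the two ends of the path, in electronic energy at B3LYP-D3(BJ)/def2-SVP in the gas phase. For steps of this kind the more reliable ωB97M-V/def2-TZVP puts the reaction energy about 8 kcal/mol lower than B3LYP-D3(BJ)/def2-SVP does, which would make it about -63 kcal/mol for this step.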